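Start with the drawing, `[CH:7]#[N+:5][O-:6].c1coc([C:8]#[N:3])n1>>c1coc(-[c:8]2[o:6][n:5][cH:7][n:3]2)n1`: the nitrile carbon C8 carries an oxazole ring, attached through the ring carbon that lies between the ring oxygen and the ring nitrogen, and N3 is the bare end of that cyano group. The other partner, `[CH:7]#[N+:5][O-:6]`, has a single hydrogen on C7, a formal plus charge on N5 and a formal minus charge on O6. The step drawn here, read from left to right, is a 1,3-dipolar cycloaddition of a nitrile oxide to a nitrile. Keep the atom strings straight: the nitrile oxide runs C7, N5, O6, and the nitrile offers C8 and N3. Two bonds form. C7-N3 joins the carbon of the nitrile oxide to the nitrile nitrogen, and O6-C8 joins its oxygen to the nitrile carbon. The triple bond C7-N5 drops to a double bond, and the triple bond N3-C8 drops to a double bond too. New in `c1coc(-[c:8]2[n:3][cH:7][n:5][o:6]2)n1` is an oxadiazole ring closed by those two bonds: C7 now bears its hydrogen in that ring, C8 bears the oxazole ring, and the formal charges on N5 and O6 are gone. Counted from the separated molecules: electronic energies, gas phase, geometries from B3LYP-D3(BJ)/def2-SVP throughout. The barrier of this step: 12.6 kcal/mol at B3LYP-D3(BJ)/def2-SVP; 14.4 kcal/mol at B3LYP-D3(BJ)/def2-TZVP; the move, +1.8 kcal/mol. That move has a median of +2.6 kcal/mol in its class (66 steps computed alike) and runs from +1.9 kcal/mol to +3.4 kcal/mol in eight of ten: this step lies under the lower end of that span. Add the class's median to a barrier at B3LYP-D3(BJ)/def2-SVP: in eight of ten or more of these steps the sum lay within 0.8 kcal/mol of the barrier at B3LYP-D3(BJ)/def2-TZVP; on a next step of the class allow for as much. Taken as it is, this step's barrier at B3LYP-D3(BJ)/def2-SVP misses the one at B3LYP-D3(BJ)/def2-TZVP by 1.8 kcal/mol; with the median added it reads 15.2 kcal/mol and misses by 0.8 kcal/mol: within the allowance; the allowance is the greater distance from the median to an end of the span, so a step past the end nearer the median may still lie within it. This step is one of the 66 steps counted.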